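`C[C:8](=O)[O:3]/[CH:4]=[C:9](/CC#N)[C:1](C)=[O:6]>>C[C:8](=O)[O:6]/[C:1](C)=[C:9](/CC#N)[CH:4]=[O:3]`

`CC(C)C/[C:9](=[CH:4]/[O:3][C:8](C)=O)[C:1](C)=[O:6]>>CC(C)C/[C:9]([CH:4]=[O:3])=[C:1](\C)[O:6][C:8](C)=O`

Read from left to right, both reactions drawn here are of one class: each is a 1,5-shift of an acyl group between the two oxygens of an enol ester of a 1,3-dicarbonyl compound.

Both reactants share one frame, a chain of five atoms running O3, C4, C9, C1, O6. O3 is the ester oxygen of an acetate: it is bonded to C8, the carbonyl carbon of the acetyl group, and to C4, which bears one hydrogen and is doubly bonded to C9. C1 is the carbonyl carbon of a methyl ketone, with O6 as its oxygen, and it is attached to C9. In the cyanomethyl member and the isobutyl member alike, the O6-C8 bond forms and the O3-C8 bond breaks. In the same step the C1-C9 and C4-O3 bonds each rise to a double bond, and the O6-C1 and C9-C4 bonds each drop to a single bond. The one group that is changed stands on C9: cyanomethyl in the cyanomethyl member, isobutyl in the isobutyl member. C9 is the middle atom of the chain, two bonds from O3 and from O6, the atoms that gain or lose a bond to C8. Each product is again an enol ester: O6 is now the ester oxygen on C1, C1 is doubly bonded to C9, and C4 and O3 form an aldehyde group on C9.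

A gap is called only where it is larger than 1.0 kcal/mol; electronic energy and the gas phase hold for every barrier here; the energies at both levels rest on the geometries optimised at B3LYP-D3(BJ)/def2-SVP; both members' barriers are counted from the reactant at its lowest located minimum. The cyanomethyl member's barrier stands at 18.0 kcal/mol and the isobutyl member's at 16.6 kcal/mol at B3LYP-D3(BJ)/def2-SVP; between the two lies a gap of 1.4 kcal/mol, the isobutyl member being the lower. At B3LYP-D3(BJ)/def2-TZVP, the cyanomethyl member has a barrier of 17.9 kcal/mol and the isobutyl member one of 17.4 kcal/mol: 0.5 kcal/mol apart, and so too close to call. With the change of level the cyanomethyl member's barrier moves by -0.1 kcal/mol and the isobutyl member's by +0.8 kcal/mol: the gap (the isobutyl member's barrier less the cyanomethyl member's) goes from -1.4 kcal/mol to -0.5 kcal/mol and so moves by 0.9 kcal/mol. Over 311 counted pairs, made of 235 reactions of this class, the sizes of the moves have these medians: 0.3 kcal/mol for a barrier, 0.3 kcal/mol for a gap; for eight of ten gaps the move is 0.7 kcal/mol or less; among the 175 pairs with a called gap at B3LYP-D3(BJ)/def2-SVP the order is the same at B3LYP-D3(BJ)/def2-TZVP for 144, the other way round for none and too close to call for 31; this pair is among those counted. When a further pair of the class is taken up, the gap at B3LYP-D3(BJ)/def2-TZVP is usually found within 0.7 kcal/mol of the gap at B3LYP-D3(BJ)/def2-SVP; the barriers themselves move no further in this class: 0.3 kcal/mol in the median against 0.3 kcal/mol; the 0.7 kcal/mol comes from the spread of the gaps' moves and holds nothing of the error of either level. This pair's own move of the gap, 0.9 kcal/mol, lies beyond the 0.7 kcal/mol of eight in ten; the pair's order, called at B3LYP-D3(BJ)/def2-SVP, comes too close to call at B3LYP-D3(BJ)/def2-TZVP.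

How often such an estimate holds was counted on some computed cases of the class; for further cases it may hold less often.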